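Let us stand at the reactant end of the path, where no bond has started to change, and write the whole step on the board: `C1CC1[C:3]#[N+:4][O-:1].CN(C)[C:5]#[C:9]C>>CN(C)[c:5]1[o:1][n:4][c:3](C2CC2)[c:9]1C`. As drawn, from left to right, this step is a 1,3-dipolar cycloaddition of a nitrile oxide to an alkyne.

On the left we have `[O-:1][N+:4]#[C:3]C1CC1`. Its chain of three atoms runs from C3 through N4 to O1: C3 and N4 share a triple bond, N4 carries a formal positive charge, O1 carries a formal negative charge, and the cyclopropyl group is bonded to C3. Its partner is `C[C:9]#[C:5]N(C)C`. There C5 and C9 share a triple bond, C5 bears the dimethylamino group and C9 bears a methyl group.

Now we read across the arrow to `C[c:9]1[c:3](C2CC2)[n:4][o:1][c:5]1N(C)C`. Two bonds form, C3-C9 and O1-C5, and a five-membered ring closes through O1, N4, C3, C9 and C5. So the two ends of one molecule bond to the two carbons of the triple bond of the other. N4 gains no new partner: in the ring it stays bonded to O1 and C3. The cyclopropyl group stays on C3, the methyl group on C9 and the dimethylamino group on C5.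

We need our conventions on the board as we walk along the path. The setting, unless another is named: electronic energy, B3LYP-D3(BJ)/def2-SVP, the gas phase, with a barrier measured from the complex of the two partners. The bond orders are of Wiberg's kind, in the IAO basis and the charges are IAO charges.

Where, along the stretch in which C3-C9 and O1-C5 change, does the transition state lie? 15% of the stretch of the path in which the bonds change lies before the transition state. The two forming bonds have made 16% of their change in bond order at the transition state, on average: by that measure (under 40% early, over 60% late) it is early; where it lies on the way, in per cent of the stretch, is another measure.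

How high is that saddle point? The climb comes out as a 13.9 kcal/mol barrier at B3LYP-D3(BJ)/def2-SVP in the gas phase, in electronic energy, above the complex of the two partners. Beside it stands a 17.4 kcal/mol barrier at ωB97M-V/def2-TZVP//B3LYP-D3(BJ)/def2-SVP in the gas phase, in electronic energy, above the complex of the two partners. The path runs in one stage.

Next we look at the distances between C3 and C9 and between O1 and C5. At 25% of the stretch of the path in which the bonds change, the electronic energy at B3LYP-D3(BJ)/def2-SVP in the gas phase is 11.8 kcal/mol above the complex of the two partners, with C3-C9 at 1.97 Å (bond order 0.51), O1-C5 at 2.80 Å (0.15).

Do C3-C9 and O1-C5 change together or one after the other? Along the path C3-C9 changes before O1-C5. C3-C9 reaches half of its change at 29% of the stretch of the path in which the bonds change, while O1-C5 reaches half of its change at 73% of that stretch.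

Then we read the distances at C3-C9 and O1-C5 once more. At 99% of the stretch of the path in which the bonds change, the electronic energy at B3LYP-D3(BJ)/def2-SVP in the gas phase is 66.6 kcal/mol below the complex of the two partners, with C3-C9 at 1.44 Å (bond order 1.18), O1-C5 at 1.42 Å (1.03). The path goes on beyond the point at 99% of that stretch: the energy there is still 9.6 kcal/mol above the minimum at the product end of the path. For the step as a whole the calculation gives a reaction energy of -76.2 kcal/mol at B3LYP-D3(BJ)/def2-SVP in the gas phase, in electronic energy, between the minima at the two ends of the path.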